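The forecaster could see the two reactants, `[CH-:9]=[N+:5]=[C:1](C)C` and `C[CH:4]=O`, the product `[CH2:9]=[N:5][C:1](C)(C)[C:4](C)=O`, and the list of bonds that change. It could not see any energy, any length or any bond order from the calculation. The drawn structures say this much. C4 is the carbonyl carbon of the aldehyde and carries H4. C1 is the end of the other reactant that bears two methyl groups, N5 sits in the middle, and C9 is the end drawn with the negative charge. In the product C4 is bonded to C1, and the former H4 sits on C9. So C1-C4 forms, C9-H4 forms, and C4-H4 breaks. The reacting atoms C1, N5, C9, H4 and C4 make a ring of five atoms at the transition state.

The forecaster reasoned that the charged reactant is high in energy and that the product is a neutral molecule. It expected a strong release of energy for that reason, and it argued that this should give an early transition state. The forecaster thought that pulling apart a bond to hydrogen should cost more than engaging a double bond. It also reasoned that attraction between the two reactants would bring the barrier down, so it expected a value in the middle range. On the lengths, the forecaster pictured H4 as partly handed over to C9. It expected the two methyl groups on C1 to get in the way of C4, so that the new carbon-carbon contact should be long at the saddle point.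

The RGD1 data set gives the saddle point and the energies: electronic energies at B3LYP-D3/TZVP in the gas phase, each side as the set optimised it, each molecule on its own. Ours, on the set's geometries, are the bond orders (Wiberg, IAO basis) and the IAO charges, at B3LYP-D3(BJ)/def2-SVP. The set assigned the saddle point to this reaction with a trained classifier, and it reports no path followed from it at a DFT level.

The geometry comes up next, with the hydrogen as the opening item. The optimised saddle point has C9-H4 measuring 1.55 Å at the transition state. On that distance, the forecast of 1.50 Å for C9-H4 is 0.05 Å shorter than the calculated value and counts as a hit. The bond that H4 is leaving appears as C4-H4 measuring 1.26 Å. For the carbon-carbon contact the same structure shows C1-C4 measuring 2.19 Å. The forecast of 2.60 Å for C1-C4 is 0.41 Å longer than the calculated value.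

Bond orders put the three changing bonds on one scale. On the two new bonds, the bond order of C9-H4 at the transition state, 0.33, and that of C1-C4, 0.35, are about the same. The aldehyde's own bond to hydrogen keeps a bond order of 0.59 for C4-H4 at the transition state. Expressed as shares of the whole change, on average the three forming and breaking bonds stand at 36% of their change in bond order. As to where that places the saddle point, the blind forecast that the transition state would be early holds: the transition state is early.

Now the energies. The step as a whole has a reaction energy that comes to -45.8 kcal/mol. Going the other way means a reverse barrier above the product that comes to 65.2 kcal/mol. In the forward direction the calculation finds a 19.4 kcal/mol barrier above the separate reactants. Against this number, the blind forecast of 17.0 kcal/mol for the barrier lies 2.4 kcal/mol under the calculated value.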